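`CC(C)/[CH:2]=[S+:5]/[O-:6].c1coc([CH:3]=[CH2:1])c1>>CC(C)[C@@H:2]1[S:5][O:6][C@H:3](c2ccco2)[CH2:1]1`

`CC(C)/[CH:2]=[S+:5]/[O-:6].Fc1c(F)c(F)c([CH:3]=[CH2:1])c(F)c1F>>CC(C)[C@H:2]1[S:5][O:6][C@@H:3](c2c(F)c(F)c(F)c(F)c2F)[CH2:1]1`

Read from left to right, both reactions drawn here are of one class: each is a 1,3-dipolar cycloaddition of a sulfine (a thiocarbonyl oxide) to an alkene.

What stays the same in the 2-furyl member and the pentafluorophenyl member is the sulfine and the way it is joined to an alkene. The sulfine is a chain of carbon C2, sulfur S5 and oxygen O6, drawn with a positive charge on S5 and a negative charge on O6. C2 is double-bonded to S5 and carries one hydrogen and an isopropyl group. The alkene in each reaction is a vinyl unit: C1 is the bare methylene end, and C3 is the inner carbon, carrying one hydrogen and a ring.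

In both members, two bonds form: C2-C1 closes one end of the new ring and O6-C3 closes the other. C2-S5 drops to a single bond, and C1-C3 drops to a single bond.

The one group that is changed is the ring on C3, an atom that gains a bond. In the 2-furyl member it is a furan ring, joined to C3 through the carbon next to the ring oxygen. In the pentafluorophenyl member it is a benzene ring with fluorine on all five remaining positions.

The products are saturated five-membered rings made of C2, S5, O6, C3 and C1, with sulfur bonded to oxygen and no formal charges left.

The kind of energy and the medium stay the same throughout: electronic energy, in the gas phase; the two barriers have the same kind of zero: the separated molecules; gaps of 1.0 kcal/mol or less are left uncalled; each structure is the one optimised at B3LYP-D3(BJ)/def2-SVP, whatever the level of its energy.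

At B3LYP-D3(BJ)/def2-SVP, the 2-furyl member has a barrier of 3.0 kcal/mol and the pentafluorophenyl member one of 3.8 kcal/mol: the two lie 0.8 kcal/mol apart, too close to call.

The 2-furyl member comes to a barrier of 13.9 kcal/mol at ωB97M-V/def2-TZVP, the pentafluorophenyl member to one of 16.4 kcal/mol, a gap of 2.5 kcal/mol with the 2-furyl member as the lower.

Going from B3LYP-D3(BJ)/def2-SVP to ωB97M-V/def2-TZVP, the barrier of the 2-furyl member moves by +10.9 kcal/mol, that of the pentafluorophenyl member by +12.6 kcal/mol; the pentafluorophenyl member's barrier less the 2-furyl member's makes a gap of +0.8 kcal/mol before the change and of +2.5 kcal/mol after, a move of 1.7 kcal/mol.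

For the 436 pairs counted in this class, which 356 reactions make up, barriers move by 11.6 kcal/mol in the median, gaps by 0.7 kcal/mol, each taken without its sign; in eight of ten pairs the gap moves by 1.1 kcal/mol at most; among the 297 pairs with a called gap at B3LYP-D3(BJ)/def2-SVP the order is the same at ωB97M-V/def2-TZVP for 249, the other way round for none and too close to call for 48; this pair is one of those counted.

As for a further pair of this class, the estimate of the gap at ωB97M-V/def2-TZVP is the gap at B3LYP-D3(BJ)/def2-SVP, to within 1.1 kcal/mol in eight cases of ten; the barriers themselves move at least twice as far: 11.6 kcal/mol in the median against 0.7 kcal/mol; none of these numbers says how accurate either level is.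

Here the gap moves by 1.7 kcal/mol, which is beyond the allowance of 1.1 kcal/mol; the order of the two is too close to call at B3LYP-D3(BJ)/def2-SVP and called at ωB97M-V/def2-TZVP, with the 2-furyl member the lower.

How often such an estimate holds was counted on some computed cases of the class; for further cases it may hold less often.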